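In `CC(=O)[C@H:9]([CH:6]=[CH2:4])[O:7][C:3](C)=[CH2:8]` the carbon C9 carries four different neighbours: a hydrogen, an acetyl group, the vinyl group C6-C4 and the ether oxygen O7. On its other side O7 is bonded to C3, which bears a methyl group and the terminal methylene C8. Read along the chain, C8, C3, O7, C9, C6 and C4 make up an allyl vinyl ether, with two carbon-carbon double bonds placed at the two ends of a chain of six atoms. The product `CC(=O)/[CH:9]=[CH:6]/[CH2:4][CH2:8][C:3](C)=[O:7]` shows what happens to this chain. C8-C4 forms, and O7-C9 breaks. C3-O7 rises to a double bond, which gives a methyl ketone, and C9-C6 rises to a double bond that stands next to the acetyl carbonyl group. C8-C3 drops to a single bond, and C6-C4 drops to a single bond. The whole change is written `CC(=O)[C@H:9]([CH:6]=[CH2:4])[O:7][C:3](C)=[CH2:8]>>CC(=O)/[CH:9]=[CH:6]/[CH2:4][CH2:8][C:3](C)=[O:7]`. At the saddle point the reacting atoms form a ring of six atoms, of boat shape, and the acetyl carbonyl group on C9 is s-cis to the forming double bond C9-C6. This saddle point and the minima on both sides of it were optimised at B3LYP-D3(BJ)/def2-SVP in the gas phase; each other level enters as a single point on those geometries.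

Two questions are open. How much of the computed barrier belongs to the level at which it is evaluated? And which way does each change of level take it? The convention comes before any number: energies are given in electronic energy at B3LYP-D3(BJ)/def2-SVP in the gas phase, unless something else is named, and a barrier is counted from the reactant at its lowest located minimum. The change of basis set alone is taken up at the start: going from B3LYP-D3(BJ)/def2-SVP to B3LYP-D3(BJ)/def2-TZVP//B3LYP-D3(BJ)/def2-SVP, in electronic energy in the gas phase, moves the barrier, counted from the reactant at its lowest located minimum, by 0.7 kcal/mol, which counts as about the same. Next comes the level of the other name, for which going from B3LYP-D3(BJ)/def2-SVP to PBE0-D3(BJ)/def2-TZVP//B3LYP-D3(BJ)/def2-SVP, in electronic energy in the gas phase, raises the barrier, counted from the reactant at its lowest located minimum, by 3.4 kcal/mol.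

The barriers themselves stand in the same order of levels. On the geometries optimised at B3LYP-D3(BJ)/def2-SVP, the saddle point's and those of the minima on both sides, the barrier in electronic energy above the reactant at its lowest located minimum in the gas phase comes to 25.3 kcal/mol at B3LYP-D3(BJ)/def2-SVP, 24.6 kcal/mol at B3LYP-D3(BJ)/def2-TZVP and 28.7 kcal/mol at PBE0-D3(BJ)/def2-TZVP.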